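In `CCO[CH2:2][C:6](=O)[CH:7]=[N+:1]=[N-:9]` the diazo carbon C7 carries one hydrogen and the terminal pair N1 and N9, and it is joined to the carbonyl carbon C6. On the other side of C6 sits the methylene C2, which bears the ethoxy oxygen. To reach `CCO[CH2:2][CH:7]=[C:6]=O` and `[N:1]#[N:9]`, C7-N1 breaks, C2-C6 breaks and C2-C7 forms, so the ethoxymethyl group moves from the carbonyl carbon to its neighbour while dinitrogen departs.

The forecaster reasoned that expelling dinitrogen from a diazo carbon is costly by itself, and that the accompanying migration would spare the system a free carbene. It thought that C7-N1 would have to stretch a good deal while C2 still had little bonding to C7. The ether oxygen next to C2 was expected to help the migrating carbon bridge across, so the climb should come out somewhat below that of a plain methyl shift. The forecaster argued that the reactive rotamer might differ from the lowest minimum, which would add to the effective climb. For the reaction energy, the forecaster judged that the stability of dinitrogen should outweigh whatever the cumulated ketene costs.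

A convention comes before any value: energies are given in electronic energy at ωB97M-V/def2-TZVP//B3LYP-D3(BJ)/def2-SVP in the gas phase, unless something else is named, and a barrier is counted from the reactant at its lowest located minimum. For this saddle point the calculation finds a barrier in electronic energy above the reactant at its lowest located minimum at ωB97M-V/def2-TZVP//B3LYP-D3(BJ)/def2-SVP in the gas phase that comes to 38.3 kcal/mol. On the height of the climb, the blind forecast of 29.0 kcal/mol for the barrier in electronic energy above the reactant at its lowest located minimum at ωB97M-V/def2-TZVP//B3LYP-D3(BJ)/def2-SVP in the gas phase came out 9.3 kcal/mol too low. The two sides of the equation are separated by a -34.0 kcal/mol reaction energy in electronic energy between the separate, relaxed molecules of the two sides at ωB97M-V/def2-TZVP//B3LYP-D3(BJ)/def2-SVP in the gas phase. The blind forecast of -29.0 kcal/mol for the reaction energy in electronic energy between the separate, relaxed molecules of the two sides at ωB97M-V/def2-TZVP//B3LYP-D3(BJ)/def2-SVP in the gas phase came out 5.0 kcal/mol too high.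

The same saddle point can be quoted from another starting point, which yields a barrier in electronic energy above the minimum at the reactant end of the path at ωB97M-V/def2-TZVP//B3LYP-D3(BJ)/def2-SVP in the gas phase that comes to 36.1 kcal/mol.

Next comes the kind of energy. As a first correction, going from electronic energy to electronic energy with zero-point energy at B3LYP-D3(BJ)/def2-SVP in the gas phase lowers the barrier, counted from the reactant at its lowest located minimum, by 3.2 kcal/mol. One step further, going from electronic energy to enthalpy at B3LYP-D3(BJ)/def2-SVP in the gas phase lowers the barrier, counted from the reactant at its lowest located minimum, by 2.7 kcal/mol. With the entropy included, the result is a barrier in free energy (harmonic, 1 atm) above the reactant at its lowest located minimum at ωB97M-V/def2-TZVP//B3LYP-D3(BJ)/def2-SVP in the gas phase that comes to 34.7 kcal/mol. The treatment of low modes after Grimme places each vibration's entropy between that of a harmonic oscillator and that of a free rotor, closer to the rotor the softer the vibration, while zero-point energy and enthalpy stay harmonic. With that treatment, going from electronic energy to free energy (low modes after Grimme, 1 atm) at B3LYP-D3(BJ)/def2-SVP in the gas phase lowers the barrier, counted from the reactant at its lowest located minimum, by 3.5 kcal/mol. Changing the standard state as well leaves a barrier in free energy (low modes after Grimme, 1 M) above the reactant at its lowest located minimum at ωB97M-V/def2-TZVP//B3LYP-D3(BJ)/def2-SVP in the gas phase that comes to 34.8 kcal/mol.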